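`COC[C:9]1=[CH:1][CH:3]=[CH:7][C@H:4]1[SiH3:8]>>COC[C@:9]1([SiH3:8])[CH:1]=[CH:3][CH:7]=[CH:4]1`

`CO[C:9]1=[CH:1][CH:3]=[CH:7][C@@H:4]1[SiH3:8]>>CO[C@@:9]1([SiH3:8])[CH:1]=[CH:3][CH:7]=[CH:4]1`

Each of the two reactions drawn here, read from left to right, is a [1,5]-sigmatropic shift of a silyl group around a cyclopentadiene ring.

The single change between the two structures is the group on C9, the ring atom that gains the bond to silicon: the methoxymethyl member carries a methoxymethyl group, attached through its methylene carbon, and the methoxy member carries a methoxy group, attached through its oxygen. Each reactant is a cyclopentadiene with a silyl group on its saturated ring carbon. That carbon is C4, which also bears one hydrogen and is bonded directly to C9. In both reactions Si8-C4 breaks and Si8-C9 forms. Within the ring, C9-C1 drops to a single bond, C3-C7 drops to a single bond, C1-C3 rises to a double bond and C4-C7 rises to a double bond. Each product is again a cyclopentadiene, now with C9 as its saturated ring carbon, bearing the silyl group and the methoxymethyl or methoxy group on that one atom.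

For either member a barrier is the height above the reactant at its lowest located minimum; a gap is called only where it is larger than 1.0 kcal/mol; the numbers compared are electronic energies at B3LYP-D3(BJ)/def2-SVP; each structure is the one optimised in the gas phase, and the solvent model is laid on it by a single point.

The methoxymethyl member comes to a barrier of 13.9 kcal/mol in the gas phase, the methoxy member to one of 20.9 kcal/mol; the methoxymethyl member's is the lower by 7.0 kcal/mol.

The methoxymethyl member's barrier stands at 14.1 kcal/mol and the methoxy member's at 20.9 kcal/mol in a conductor-like polarizable continuum model of acetonitrile; between the two lies a gap of 6.8 kcal/mol, the methoxymethyl member being the lower.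

From the gas phase to the conductor-like model of acetonitrile the methoxymethyl member's barrier moves by +0.2 kcal/mol and the methoxy member's by 0.0 kcal/mol; the gap, the methoxy member's barrier less the methoxymethyl member's, goes from +7.0 kcal/mol to +6.8 kcal/mol: a move of 0.2 kcal/mol.

Taking the counted pairs of the class together, 132 pairs of 107 reactions, by size, the median move is 0.1 kcal/mol for a barrier and 0.2 kcal/mol for a gap, and eight gaps of ten move by 0.5 kcal/mol or less; counted over the 98 pairs whose gap is called in the gas phase: the same order in the conductor-like model of acetonitrile in 95, the other order in none, too close to call in 3; this pair is one of those counted.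

With a further pair of the class in view, take the gap in the gas phase as the estimate of the gap in the conductor-like model of acetonitrile, usually to within 0.5 kcal/mol; against a gap's 0.2 kcal/mol, a barrier's own median move is 0.1 kcal/mol: no more; these numbers leave aside how near the continuum model comes to the truth.

This pair's own move of the gap, 0.2 kcal/mol, lies within the 0.5 kcal/mol of eight in ten; the methoxymethyl member has the lower barrier in the gas phase and in the conductor-like model of acetonitrile alike: the order holds.

How often such an estimate holds was counted on some computed cases of the class; for further cases it may hold less often.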